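`CC(=O)/[CH:4]=[CH:1]/[CH:8]=[CH2:9].C1COC([CH:5]=[O:7])O1`

I start with a ring of six atoms: C4, C1, C8, C9, C5 and O7. Here is the step as drawn: `CC(=O)/[CH:4]=[CH:1]/[CH:8]=[CH2:9].C1COC([CH:5]=[O:7])O1>>CC(=O)[C@@H:4]1[CH:1]=[CH:8][CH2:9][C@H:5](C2OCCO2)[O:7]1`. I read it across. Two bonds form, C9-C5 and C4-O7. The carbon-oxygen double bond C5-O7 drops to a single bond. C1-C4 drops to a single bond as well, and so does C9-C8. C8-C1 rises to a double bond. So the new ring holds one oxygen, O7, and one double bond. C4 keeps its acetyl group, and C5 keeps its five-membered ring with two oxygens. The step drawn here, read from left to right, is a hetero-Diels-Alder reaction of a diene with a heterodienophile. The transition state is endo, with the acetyl carbonyl group s-cis to the reacting C1-C4 double bond.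

Now the questions. How high is the barrier of this one saddle point? From which zero do I count it? How far does the number move when I change the level? How far when I change the medium?

I fix my terms now: the level is ωB97M-V/def2-TZVP//B3LYP-D3(BJ)/def2-SVP in the gas phase, the energies are given in electronic energy and a barrier is counted from the separated molecules, unless something else is named. The calculation gives a barrier that comes to 19.2 kcal/mol above the separated molecules, in electronic energy at ωB97M-V/def2-TZVP//B3LYP-D3(BJ)/def2-SVP in the gas phase.

But the two molecules also meet in a complex at the reactant end of the path. That minimum is a second zero. From it, I count a barrier that comes to 22.2 kcal/mol above the complex of the two partners, in electronic energy at ωB97M-V/def2-TZVP//B3LYP-D3(BJ)/def2-SVP in the gas phase. Next I check the gap between the two zeros at the geometry's own level. Counted from the complex of the two partners the barrier in electronic energy at B3LYP-D3(BJ)/def2-SVP in the gas phase is 5.8 kcal/mol higher than counted from the separated molecules. Keep basis-set superposition in mind: with a double-zeta basis, partners that sit close use each other's basis functions, so the complex and the saddle point both come out a few kcal/mol too low relative to the separated molecules.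

Now I hold the structures fixed and change the method. Level after level on the same structures (the saddle point and the minima on both sides, from B3LYP-D3(BJ)/def2-SVP), the barrier in electronic energy above the separated molecules in the gas phase reads 12.5 kcal/mol at B3LYP-D3(BJ)/def2-SVP, 17.6 kcal/mol at M06-2X/6-311+G(d,p), 15.4 kcal/mol at PBE0-D3(BJ)/def2-TZVP, 19.0 kcal/mol at ωB97X-D/6-311+G(d,p) and 19.2 kcal/mol at ωB97M-V/def2-TZVP. I take the shifts against the geometry's own level one by one. In electronic energy in the gas phase, the change from B3LYP-D3(BJ)/def2-SVP to M06-2X/6-311+G(d,p)//B3LYP-D3(BJ)/def2-SVP raises the barrier, counted from the separated molecules, by 5.1 kcal/mol. In electronic energy in the gas phase, the change from B3LYP-D3(BJ)/def2-SVP to PBE0-D3(BJ)/def2-TZVP//B3LYP-D3(BJ)/def2-SVP raises the barrier, counted from the separated molecules, by 2.9 kcal/mol. In electronic energy in the gas phase, the change from B3LYP-D3(BJ)/def2-SVP to ωB97X-D/6-311+G(d,p)//B3LYP-D3(BJ)/def2-SVP raises the barrier, counted from the separated molecules, by 6.5 kcal/mol.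

The medium comes last. I have two solvents, each with two continuum models. I begin with the polar name on my list. At B3LYP-D3(BJ)/def2-SVP, in electronic energy, a conductor-like polarizable continuum model of acetonitrile in place of the gas phase raises the barrier, counted from the separated molecules, by 3.1 kcal/mol. At B3LYP-D3(BJ)/def2-SVP, in electronic energy, the SMD (solvation model based on density) continuum model of acetonitrile in place of the gas phase raises the barrier, counted from the separated molecules, by 2.8 kcal/mol. Then the other solvent. At B3LYP-D3(BJ)/def2-SVP, in electronic energy, a conductor-like polarizable continuum model of toluene in place of the gas phase raises the barrier, counted from the separated molecules, by 1.7 kcal/mol. At B3LYP-D3(BJ)/def2-SVP, in electronic energy, the SMD (solvation model based on density) continuum model of toluene in place of the gas phase raises the barrier, counted from the separated molecules, by 2.0 kcal/mol.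

Where does the step lead? The path ends with a reaction energy of -18.7 kcal/mol between the minima at the two ends of the path, in electronic energy at B3LYP-D3(BJ)/def2-SVP in the gas phase. I close on a reaction energy of -22.3 kcal/mol between the minima at the two ends of the path, in electronic energy at ωB97M-V/def2-TZVP//B3LYP-D3(BJ)/def2-SVP in the gas phase.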